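`COC(=O)C[C:4]([C-:1](C#N)[N+:6](C(C)C)=[CH2:9])=[O:5]`

When the group on C4 changes, what changes along with the barrier to closing the ring?

I start from one member, drawn with its labels: `COC(=O)C[C:4]([C-:1](C#N)[N+:6](C(C)C)=[CH2:9])=[O:5]>>COC(=O)C[C:4]1=[C:1](C#N)[N:6](C(C)C)[CH2:9][O:5]1`.

I read the left side first. C1 carries a formal negative charge and a cyano group. N6 carries a formal positive charge and an isopropyl group, and it has a double bond to the methylene end, C9. C1 is also bonded to C4, and C4 is a carbonyl carbon with O5 on it. So the chain runs O5, C4, C1, N6, C9, and its two ends are still apart.

Now the right side. The two ends are joined. That makes a five-membered ring, and both formal charges are gone. C9-O5 forms, and I commit to that as the one new bond. The other changes are changes of order. C4-O5 drops to a single bond. N6-C9 drops to a single bond. C1-C4 rises to a double bond.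

All five members make this same ring from the same labelled atoms. The cyano group on C1 stays in every member, and so does the isopropyl group on N6. One position varies. The varied group is attached to C4, and C4 is bonded to O5, so the group stands two bonds from O5, at the oxygen end of the new bond. In the product it hangs from C4, a ring carbon.

Which atom of each group touches C4? I sort the members by that atom. In three of them it is a methylene carbon: `C=[N+]([C-](C#N)C(=O)CC(=O)OC)C(C)C` with the (methoxycarbonyl)methyl group, `C=[N+]([C-](C#N)C(=O)CCC)C(C)C` with the propyl group and `C=[N+]([C-](C#N)C(=O)COC)C(C)C` with the methoxymethyl group. What hangs on that methylene carbon is different each time: the ester carbon, an ethyl chain, an ether oxygen. In the other two the attached carbon bears two other carbons. In `C=[N+]([C-](C#N)C(=O)C1CC1)C(C)C` those two close a three-membered ring, the cyclopropyl group. In `C=[N+]([C-](C#N)C(=O)C(C)C)C(C)C` they are two methyl groups, the isopropyl group. That gives me a methylene sort of three and a branched sort of two. I keep these two sorts for the rest of the way.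

How high is the climb for each group? I need the convention before any energy: here the level is ωB97M-V/def2-TZVP//B3LYP-D3(BJ)/def2-SVP in the gas phase, energies are told in electronic energy and a barrier is measured from the reactant at its lowest located minimum, save where something else is named.

I begin with two members of the methylene sort. The barrier in electronic energy above the reactant at its lowest located minimum at ωB97M-V/def2-TZVP//B3LYP-D3(BJ)/def2-SVP in the gas phase for the (methoxycarbonyl)methyl member, 6.5 kcal/mol, is higher than that for the propyl member, 5.4 kcal/mol.

Then I take one member from each sort. The barrier in electronic energy above the reactant at its lowest located minimum at ωB97M-V/def2-TZVP//B3LYP-D3(BJ)/def2-SVP in the gas phase for the cyclopropyl member, 6.1 kcal/mol, and that for the methoxymethyl member, 6.6 kcal/mol, are about the same.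

One group is left, and it comes out with a 7.1 kcal/mol barrier in electronic energy above the reactant at its lowest located minimum at ωB97M-V/def2-TZVP//B3LYP-D3(BJ)/def2-SVP in the gas phase for the isopropyl member. Over all five I write down a range of 1.7 kcal/mol between the lowest and the highest value of the barrier in electronic energy above the reactant at its lowest located minimum at ωB97M-V/def2-TZVP//B3LYP-D3(BJ)/def2-SVP in the gas phase in the series.

Now I need a second quantity, and I take one at a time. Does the reaction energy change along with the barrier? I line the members up by that number alone. In rising order of the reaction energy in electronic energy between the reactant and the product, each at its lowest located minimum at ωB97M-V/def2-TZVP//B3LYP-D3(BJ)/def2-SVP in the gas phase: the propyl member, -11.1 kcal/mol, and the methoxymethyl member, -10.4 kcal/mol, about the same; the (methoxycarbonyl)methyl member, -9.1 kcal/mol, and the isopropyl member, -9.1 kcal/mol, and the cyclopropyl member, -8.6 kcal/mol, about the same.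

Next I look at the point of the climb itself. How far has the new bond come there? I fix the terms before I read anything: the bond orders are of Wiberg's kind, in the IAO basis and the charges are IAO charges, at B3LYP-D3(BJ)/def2-SVP. I start with the overall position on the path: the transition state is early in all five members.

I go through the methylene sort now. C9-O5 stands at 38% of its change in bond order at the transition state of the (methoxycarbonyl)methyl member, and C9-O5 stands at 34% of its change in bond order at the transition state of the propyl member. The third of that sort completes it: C9-O5 stands at 36% of its change in bond order at the transition state of the methoxymethyl member.

The branched sort is next. C9-O5 stands at 37% of its change in bond order at the transition state of the cyclopropyl member, and C9-O5 stands at 34% of its change in bond order at the transition state of the isopropyl member.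

That was bond order. What about plain distance? How long is the new bond at the same point? I keep the same sequence of members, and I stay with the methylene sort to begin with. The calculation has C9-O5 measuring 1.99 Å at the transition state of the (methoxycarbonyl)methyl member, and beside it C9-O5 measuring 2.03 Å at the transition state of the propyl member. Then comes C9-O5 measuring 2.01 Å at the transition state of the methoxymethyl member. The branched pair brings C9-O5 measuring 2.00 Å at the transition state of the cyclopropyl member and C9-O5 measuring 2.03 Å at the transition state of the isopropyl member.

I have one atom still to read. What charge does the oxygen carry as it closes on the methylene end? Here the members are the contrast, and I set them side by side in the same sequence. I find -0.43 e on O5 at the transition state of the (methoxycarbonyl)methyl member, and with it -0.45 e on O5 at the transition state of the propyl member. The methoxymethyl group adds -0.44 e on O5 at the transition state of the methoxymethyl member. The branched pair ends my reading with -0.46 e on O5 at the transition state of the cyclopropyl member and -0.44 e on O5 at the transition state of the isopropyl member.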